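The reaction as drawn is `[c:6]1c(ccc(c1N(C(=O)NCC)C[CH:5]=[CH2:4])C)-c1cc(OC)c2OCCN(C(=O)C3CC3)Cc2c1>>C1N(C(C2CC2)=O)Cc2c(OC1)c(OC)cc(-c1[c:6]3c(c(cc1)C)N(C(=O)NCC)C[CH:5][CH2:4]3)c2`. In the reactant, C6 is the radical carbon of the benzene ring. One ring neighbour of C6 bears the urea nitrogen, and the other bears the fused aryl substituent. A methyl group stands on the ring carbon at the far side of the nitrogen-bearing carbon. The urea nitrogen also carries the allyl group, whose methylene is bonded to C5, and C5 is doubly bonded to the terminal carbon C4. The carbonyl on that nitrogen links it to an ethylamino group. C4 bears only hydrogens besides C5, whereas C6 has a substituted ring neighbour on each side.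

As drawn, the step is an attack of an aryl radical on an allyl group that makes a six-membered ring. C4-C6 is the one new bond, and C4-C5 drops to a single bond. No bond breaks as drawn, and in the product the radical carbon is C5, inside the new ring.

How far apart are C4 and C6 at the saddle point, and how far has the C4-C5 length moved from its value in the reactant? The optimised structures have a C4-C5 separation of 1.32 Å at the path's reactant end. The computed saddle point shows C4-C6 at 2.32 Å in the transition structure and C4-C5 at 1.35 Å at the saddle. The new ring carries C4-C6 at 1.51 Å at the product end and C4-C5 at 1.49 Å at the product end of the path.

What does the closure cost, and where does the step come out in energy? Behind both geometries and energies stands OrbMol v2, which is a neural network potential. Here gas-phase electronic energy is meant, measured from the minimum at the start of the path. The closure faces a 2.8 kcal/mol barrier. The calculation places the step at a reaction energy that comes to -38.8 kcal/mol between the minima at either end. A single initial conformer lies behind the barrier. The potential approximates ωB97M-V in def2-TZVPD.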